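`C=[C:7](N)[N:3](C)[CH2:1][N:5](C)C`

Look at the ring of four atoms in which the bonds change at the saddle point, C1, N3, C7 and N5, and take the step as drawn: `C=[C:7](N)[N:3](C)[CH2:1][N:5](C)C>>C[N:3]=[CH2:1].C=[C:7](N)[N:5](C)C`. The steps classed with this one are steps that start from one molecule, taken from a public data set and computed anew; they share one pattern of bonds with it: a carbon-nitrogen bond forms, two carbon-nitrogen bonds break and a carbon-nitrogen single bond becomes a double bond. In the steps of one class the same bonds change and the same ones share an atom; the members have at most 10 non-hydrogen atoms.

What is the reactant? It is one neutral molecule with two nitrogens joined through a methylene carbon, C1. On one side of C1 stands N3, which bears a methyl group and is bonded to C7. On the other side stands N5, which bears two methyl groups. And what sits at C7? You find a terminal methylene carbon, joined to C7 by a double bond, and an amino group, beside the bond to N3.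

Which bonds change? Compare the two sides of the drawing and you can name all four. N5-C7 forms. N3-C7 breaks. C1-N5 breaks. C1-N3 rises to a double bond.

What comes out? You get two neutral molecules. One is an imine, in which C1 bears two hydrogens and N3 bears a methyl group. The other is an alkene, in which C7 now bears the amino group and the dimethylamino group of N5.

Both barriers count from the minimum at the reactant end of the path, at B3LYP-D3(BJ)/def2-SVP in the gas phase, with geometries and harmonic frequencies of that level; in this class one molecule passes through the saddle point. Zero-point energy is what a molecule's vibrations keep at absolute zero; a barrier takes in its change from starting point to saddle point. This step's barrier: 66.1 kcal/mol in electronic energy, 64.1 kcal/mol with zero-point energy; the correction is -2.0 kcal/mol. Over 156 counted steps of the class: a median correction of -2.5 kcal/mol, -3.6 kcal/mol to -1.6 kcal/mol for four in five; this step's correction lies inside that range. For a further step of the class: its electronic barrier less 2.5 kcal/mol, margin 1.1 kcal/mol: enough in at least four of five counted steps. For this step the median correction gives 63.6 kcal/mol, the computed barrier 64.1 kcal/mol: a gap of 0.5 kcal/mol, inside the margin.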